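`CC(=O)[N-:8]/[N+:1](C)=[N:7]/C.C/[CH:3]=[CH:9]/OC(F)(F)F`

As drawn, the dipole `C/[N:7]=[N+:1](\C)[N-:8]C(C)=O` has an acetyl group on N8, a methyl group on the central N1 and a methyl group on N7. Its partner is an alkene with a methyl group on C3 and an ether oxygen on C9: `C/[CH:3]=[CH:9]/OC(F)(F)F` in the trifluoromethoxy member, `C/[CH:3]=[CH:9]/OC` in the methoxy member. Two bonds form, N7-C3 and N8-C9, and a ring of five atoms closes through N1. C3-C9 drops to a single bond. N7-N1 drops to a single bond as well.

The one change in the pair is the group on C9, trifluoromethoxy against methoxy. It is bound through its oxygen to an atom that gets a new bond, N8-C9. C3, the other alkene carbon, is next door and carries the other new bond, N7-C3.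

The forecaster reasoned that the acetyl group would draw density out of the dipole and lower its frontier orbitals. It reasoned that the alkene would then be the partner giving electrons, with C3 as the nucleophilic end joining N7. The oxygen of a methoxy group should push density strongly onto C3 and raise the highest occupied orbital of the alkene. The forecaster argued that the three fluorines would pull the oxygen lone pairs inward and add inductive withdrawal. A trifluoromethoxy alkene should then be less nucleophilic and less polarised, with less charge-transfer stabilisation at the transition state. The forecaster judged this electronic effect to be the main one. The forecaster concluded that the methoxy member would have the lower barrier and expected a definite gap between the two members.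

Energies are given in electronic energy at ωB97M-V/def2-TZVP//B3LYP-D3(BJ)/def2-SVP in the gas phase, unless something else is named, and a barrier is counted from the separated molecules. On the direction, the blind forecast that the methoxy member would have the lower barrier holds: the barrier in electronic energy above the separated molecules at ωB97M-V/def2-TZVP//B3LYP-D3(BJ)/def2-SVP in the gas phase for the trifluoromethoxy member, 8.0 kcal/mol, is higher than that for the methoxy member, 6.7 kcal/mol. The blind forecast of 3.0 kcal/mol for the gap by which the methoxy member would lie below the other, both barriers taken in electronic energy above the separated molecules at ωB97M-V/def2-TZVP//B3LYP-D3(BJ)/def2-SVP in the gas phase, came out 1.7 kcal/mol too large, which counts as a hit. Across the pair, the barrier in electronic energy above the separated molecules at ωB97M-V/def2-TZVP//B3LYP-D3(BJ)/def2-SVP in the gas phase of the trifluoromethoxy member lies 1.3 kcal/mol above that of the methoxy member.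

Now each transition state, bond by bond. By bond order is meant the Wiberg bond order in the IAO basis, by charge the IAO charge, at B3LYP-D3(BJ)/def2-SVP. In each member the reacting atoms form a ring of five atoms at the transition state, exo in shape. Endo and exo go by the alkene's methyl group here, and not by its ether group. The transition state is early in both members. The two members are about the same in the mean share of their change in bond order that the two forming bonds have made, the charge on N7 and the charge on C3, all at the transition state.

The changed group sits on C9, and the bond to ask about next is N8-C9, with N7-C3 beside it. N7-C3 and N8-C9 are about equally far along at the transition state of the trifluoromethoxy member. How evenly do the two forming bonds change in each member? The synchronicity at the transition state of the methoxy member, 0.86, is smaller than that at the transition state of the trifluoromethoxy member, 0.93.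

Now the two ends of N8-C9, starting at the carbon that holds the group. The charge on C9 at the transition state of the methoxy member, 0.08 e, is more positive than that at the transition state of the trifluoromethoxy member, 0.05 e. At the nitrogen end, the calculation has -0.29 e on N8 at the transition state of the methoxy member, against -0.27 e on N8 at the transition state of the trifluoromethoxy member.

Where does the step end, once the ring has closed? The reaction energy in electronic energy between the separate, relaxed molecules of the two sides at ωB97M-V/def2-TZVP//B3LYP-D3(BJ)/def2-SVP in the gas phase for the methoxy member, -53.9 kcal/mol, and that for the trifluoromethoxy member, -53.7 kcal/mol, are about the same. A closing look at the barriers: the barrier in electronic energy above the separated molecules at B3LYP-D3(BJ)/def2-SVP in the gas phase for the methoxy member, -0.6 kcal/mol, and that for the trifluoromethoxy member, 0.0 kcal/mol, are about the same.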